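`O[C@@H]1[C@H]2[C@@H]1[CH2:8][O:2]2`

The bonds to break are C8-H8a and C8-H8b, the bond to form is H8a-H8b, and you can read all three off this step: `O[C@@H]1[C@H]2[C@@H]1[CH2:8][O:2]2>>[H][H].O[C@@H]1[C@H]2[C@@H]1[C-:8]=[O+:2]2`. By its class are meant the steps of two public data sets, computed anew, that share its pattern of bonds formed, broken and changed in order between the same elements.

What do you have in front of you? The reactant, `O[C@H]1[C@H]2[CH2:8][O:2][C@@H]12`, is one neutral bicyclic molecule with five ring atoms: four carbons and one oxygen, O2. Take the ring atoms in turn. Three carbons make up a three-membered ring. One of them bears a hydroxyl group and a hydrogen, and the other two each bear a hydrogen and are the fusion atoms of the bicyclic frame. Those two fusion carbons also belong to a four-membered ring, closed by C8 and O2. Which fusion carbon goes where? One is bonded to C8, the other to O2, so O2 is an ether oxygen, held between C8 and a fusion carbon. What sits at the reacting atoms? C8 is a methylene carbon: it bears H8a and H8b, and its two remaining bonds go to O2 and to a fusion carbon. O2 bears no hydrogen and no charge.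

Now the change. Both hydrogens come off the same carbon, C8, and they leave as one molecule. And what becomes of the ring? C8-O2 rises to a double bond. At the saddle point C8, H8a and H8b form a three-membered ring, and C8-O2 lies outside it. The products are molecular hydrogen, `[H][H]`, and `O[C@H]1[C@H]2[C-:8]=[O+:2][C@@H]12`, whose four-membered ring now holds the double bond, with a formal negative charge on C8, which bears no hydrogen, and a formal positive charge on O2. The hydroxyl group and the three-membered carbon ring carry over unchanged.

Both barriers are electronic energies in the gas phase, counted from the minimum at the reactant end of the path, on geometries from B3LYP-D3(BJ)/def2-SVP. Between B3LYP/def2-SVP and B3LYP-D3(BJ)/def2-SVP this step's barrier moves by -0.7 kcal/mol: from 86.9 kcal/mol to 86.2 kcal/mol. The 75 steps of its class computed alike show -0.7 kcal/mol in the median for that change, eight of ten between -0.9 kcal/mol and -0.5 kcal/mol: this step lies inside that span. A next step of this class computed alike: its barrier at B3LYP/def2-SVP plus the class's median, give or take 0.2 kcal/mol, is what to expect at B3LYP-D3(BJ)/def2-SVP: it held in eight of ten or more of these steps. For this step too the sum came within the allowance: 86.2 kcal/mol, 0.0 kcal/mol from its barrier at B3LYP-D3(BJ)/def2-SVP; with nothing added the two barriers lie 0.7 kcal/mol apart; this step is one of the 75 steps counted.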